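Let us start with what is drawn on the board: `CO[C@@H:1]([CH2:8][CH:6]=[CH2:3])[CH:4]=[CH2:5]`. C1 carries a methoxy group, and it is joined to a vinyl group, C4 and C5, on one side and to the methylene C8 of an allyl group on the other. That allyl group runs on through C6 to the terminal C3. Apart from the methoxy group on C1, the reacting carbons bear only hydrogens.

Now the product, `CO/[CH:1]=[CH:4]\[CH2:5][CH2:3][CH:6]=[CH2:8]`. C3-C5 forms between the two terminal carbons. C8-C1 breaks at the carbon that holds the oxygen. C1-C4 rises to a double bond, C6-C8 rises to a double bond, C3-C6 drops to a single bond, and C4-C5 drops to a single bond. At the transition state the reacting atoms form a ring of six atoms, and its shape is a boat. In the product the methoxy group sits directly on the C1-C4 double bond, drawn cis.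

What would one say with no computer at hand? The forecaster reasoned that the boat shape would cost more than a chair. It thought that the oxygen on C1 would weaken the breaking bond, and that it should support the allylic character developing at C1. The forecaster concluded that the barrier should lie somewhat under that of an unsubstituted boat. For the reaction energy, the forecaster argued that the more substituted double bond and its conjugation with the oxygen lone pair should help the product. It thought that the cis geometry would take some of this back, so a moderately downhill step was expected.

Before any energy goes on the board we fix the convention: energies are given in electronic energy at ωB97M-V/def2-TZVP//B3LYP-D3(BJ)/def2-SVP in the gas phase, unless something else is named, and a barrier is counted from the reactant at its lowest located minimum. For this saddle point we write down a barrier in electronic energy above the reactant at its lowest located minimum at ωB97M-V/def2-TZVP//B3LYP-D3(BJ)/def2-SVP in the gas phase that comes to 47.0 kcal/mol. The blind forecast of 38.0 kcal/mol for the barrier in electronic energy above the reactant at its lowest located minimum at ωB97M-V/def2-TZVP//B3LYP-D3(BJ)/def2-SVP in the gas phase came out 9.0 kcal/mol too low. Across the two sides the calculation gives a reaction energy of -1.3 kcal/mol in electronic energy between the separate, relaxed molecules of the two sides at ωB97M-V/def2-TZVP//B3LYP-D3(BJ)/def2-SVP in the gas phase. On that energy balance, the blind forecast of -5.0 kcal/mol for the reaction energy in electronic energy between the separate, relaxed molecules of the two sides at ωB97M-V/def2-TZVP//B3LYP-D3(BJ)/def2-SVP in the gas phase came out 3.7 kcal/mol too low.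

From where do we count? The same saddle point also has a barrier in electronic energy above the minimum at the reactant end of the path at ωB97M-V/def2-TZVP//B3LYP-D3(BJ)/def2-SVP in the gas phase that comes to 43.9 kcal/mol.

Next we change the level and leave the geometries alone: with the saddle point and the minima on both sides kept as optimised at B3LYP-D3(BJ)/def2-SVP, the barrier in electronic energy above the reactant at its lowest located minimum in the gas phase comes to 38.5 kcal/mol at B3LYP-D3(BJ)/def2-SVP, 42.4 kcal/mol at B3LYP/6-31G(d), 46.3 kcal/mol at ωB97X-D/def2-TZVP and 47.0 kcal/mol at ωB97M-V/def2-TZVP. Against the geometry's own level, in electronic energy in the gas phase, the change from B3LYP-D3(BJ)/def2-SVP to B3LYP/6-31G(d)//B3LYP-D3(BJ)/def2-SVP raises the barrier, counted from the reactant at its lowest located minimum, by 3.9 kcal/mol. Likewise, in electronic energy in the gas phase, the change from B3LYP-D3(BJ)/def2-SVP to ωB97X-D/def2-TZVP//B3LYP-D3(BJ)/def2-SVP raises the barrier, counted from the reactant at its lowest located minimum, by 7.8 kcal/mol.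

The continuum media come at the end. For toluene, going from the gas phase to a conductor-like polarizable continuum model of toluene at B3LYP-D3(BJ)/def2-SVP, in electronic energy, moves the barrier, counted from the reactant at its lowest located minimum, by 0.3 kcal/mol, which counts as about the same. With the other toluene model, going from the gas phase to the SMD (solvation model based on density) continuum model of toluene at B3LYP-D3(BJ)/def2-SVP, in electronic energy, moves the barrier, counted from the reactant at its lowest located minimum, by 0.5 kcal/mol, which counts as about the same. For acetonitrile, going from the gas phase to a conductor-like polarizable continuum model of acetonitrile at B3LYP-D3(BJ)/def2-SVP, in electronic energy, moves the barrier, counted from the reactant at its lowest located minimum, by 0.6 kcal/mol, which counts as about the same. And finally, going from the gas phase to the SMD (solvation model based on density) continuum model of acetonitrile at B3LYP-D3(BJ)/def2-SVP, in electronic energy, lowers the barrier, counted from the reactant at its lowest located minimum, by 1.1 kcal/mol.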